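The forecaster thought of a swap across one carbon-carbon bond on seeing `C=[N:4][C@:7](C)(O)[CH2:1][OH:9]>>C=[N:4][CH2:1][C:7](C)(O)[OH:9]`. In the reactant, C7 carries a methyl group, a hydroxyl group and N4 of the imine, and its neighbour C1 carries O9. In the product, N4 stands on C1, and C7 carries the methyl group and two hydroxyl groups, one of them through O9. Two bonds form, C1-N4 and C7-O9, and two bonds break, C1-O9 and C7-N4. The carbon-carbon bond stays in place.

How high should such a swap climb? The forecaster reasoned that both migrating groups would have to bridge the same carbon-carbon bond at once. It reasoned that no base or acid would be there to turn the exchange into a sequence of ionic steps. The forecaster thought that the methyl and hydroxyl groups on C7 might tolerate some positive charge. It reasoned that the lone pair of N4 could assist the bridge, but it judged that neither aid would lower a four-centre exchange greatly. The forecaster concluded that no low-energy path would open for this exchange.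

Where on the path should the saddle point lie? The forecaster judged that the two ends would be of broadly similar stability. It expected a central transition state, with each bridging atom roughly midway between C1 and C7.

What lengths should the two forming bonds have at that point? The forecaster pictured N4 and O9 bridging symmetrically. It expected C7-O9 to be slightly shorter than C1-N4 because oxygen is the smaller and more electronegative atom.

The energy comes next. For everything that follows, energies are given in electronic energy at ωB97M-V/def2-TZVP//B3LYP-D3(BJ)/def2-SVP in the gas phase, unless something else is named, and a barrier is counted from the minimum at the reactant end of the path. Charges are IAO charges and bond orders are Wiberg bond orders in the IAO basis, at B3LYP-D3(BJ)/def2-SVP. The climb over the saddle point comes out as a barrier of 95.5 kcal/mol in electronic energy above the minimum at the reactant end of the path at ωB97M-V/def2-TZVP//B3LYP-D3(BJ)/def2-SVP in the gas phase. The blind forecast of 60.0 kcal/mol for the barrier in electronic energy above the minimum at the reactant end of the path at ωB97M-V/def2-TZVP//B3LYP-D3(BJ)/def2-SVP in the gas phase was 35.5 kcal/mol too low. The step as a whole carries a -4.5 kcal/mol reaction energy in electronic energy between the minima at the two ends of the path at ωB97M-V/def2-TZVP//B3LYP-D3(BJ)/def2-SVP in the gas phase.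

Then the geometry, beginning with the new bond on the nitrogen atom. The path closes on C1-N4 measuring 1.44 Å at the product end of the path, and the optimised saddle point has C1-N4 measuring 2.11 Å at the transition state. The forecast of 2.00 Å for C1-N4 was 0.11 Å too short, which counts as a hit.

The new bond on the oxygen atom is the second question. The computed path pairs C7-O9 measuring 1.41 Å at the product end of the path with C7-O9 measuring 2.08 Å at the transition state. The forecast of 1.95 Å for C7-O9 was 0.13 Å too short, which counts as a hit.

What has happened to the two bonds that break? The reactant has C1-O9 measuring 1.40 Å at the reactant end of the path and C7-N4 measuring 1.45 Å. The saddle point has C1-O9 measuring 1.83 Å at the transition state and C7-N4 measuring 2.40 Å.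

Which motion carries the molecule across? The saddle point has a single imaginary frequency of 809i cm-1. Of the stretching of the four forming and breaking bonds in the imaginary mode, C1-N4 makes up 42%. Of the stretching of the four forming and breaking bonds in the imaginary mode, C1-O9 makes up 42%.

How does the sequence of events look along the path? The path runs in one stage, with a synchronicity of 0.71 at the transition state. Along the path C7-N4 changes before C7-O9, and along the path C1-N4 lags behind C7-N4.

The last question is how far each bond has come at the saddle point. For the forming pair, the calculation has a bond order of 0.33 for C1-N4 at the transition state and a bond order of 0.26 for C7-O9. For the breaking pair, the bond order of C7-N4 at the transition state, 0.14, is smaller than that of C1-O9, 0.46. C1-N4 has made 31% of its change in bond order at the transition state, and C7-O9 has made 25% of its change in bond order. C1-O9 has made 54% of its change in bond order, and C7-N4 has made 86% of its change in bond order. The four forming and breaking bonds have made 49% of their change in bond order on average. The blind forecast that the transition state would be central holds: the saddle point is central.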